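Study notes, formyl shift on a substituted five-membered ring. Start with the ethoxy member as drawn: `CCO[C:1]1=[CH:7][CH:5]=[CH:8][C@:4]1(C)[CH:6]=O>>CCO[C:1]1=[C:4](C)[C@@H:8]([CH:6]=O)[CH:5]=[CH:7]1`. The ring has five carbons: C1, C7, C5, C8 and C4. C4 is the saturated one. It carries a methyl group and the formyl carbon C6, and its two ring neighbours are C1 and C8. C1 bears the ethoxy group and is double-bonded to C7, while C5 and C8 make up the other ring double bond. Reading across the arrow, C6-C4 breaks and C6-C8 forms. The formyl group moves from C4 to the adjacent C8, and the methyl group stays on C4. In the drawn product C4-C1 rises to a double bond and C5-C7 rises to a double bond, while C8-C5 drops to a single bond and C7-C1 drops to a single bond.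

The other member is `C[C@@:4]1([CH:6]=O)[CH:8]=[CH:5][CH:7]=[C:1]1Cl`, with a chlorine atom in place of the ethoxy group and everything else the same. The varied group sits on C1. C1 is at neither end of the bonds to C6, but it stands directly next to C4, the atom that loses C6.

The forecaster pictured the ring passing electron density to the formyl group at the transition state. It reasoned that a partial positive charge would spread over the ring and reach C1. The forecaster expected the ethoxy oxygen to feed its lone pair into the ring and to ease that charge. Chlorine was thought to be a much weaker donor that would give little relief. The forecaster expected the ethoxy member to have the lower barrier, and it guessed the size of the gap.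

Energies are given in electronic energy at ωB97M-V/def2-TZVP//B3LYP-D3(BJ)/def2-SVP in the gas phase and a barrier is counted from the reactant at its lowest located minimum, unless something else is named. The blind forecast that the ethoxy member would have the lower barrier does not hold: the barrier in electronic energy above the reactant at its lowest located minimum at ωB97M-V/def2-TZVP//B3LYP-D3(BJ)/def2-SVP in the gas phase for the chloro member, 14.9 kcal/mol, is lower than that for the ethoxy member, 16.7 kcal/mol. On the size of the gap, the blind forecast of 2.5 kcal/mol for the gap by which the ethoxy member would lie below the other, both barriers taken in electronic energy above the reactant at its lowest located minimum at ωB97M-V/def2-TZVP//B3LYP-D3(BJ)/def2-SVP in the gas phase, came out 4.3 kcal/mol too large. Between the members, the barrier in electronic energy above the reactant at its lowest located minimum at ωB97M-V/def2-TZVP//B3LYP-D3(BJ)/def2-SVP in the gas phase of the ethoxy member lies 1.8 kcal/mol above that of the chloro member.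

Now each transition state, bond by bond. The charges are IAO charges and the bond orders are of Wiberg's kind, in the IAO basis, at B3LYP-D3(BJ)/def2-SVP. The change sits next to C4, and C4 is where C6 leaves. The bond to ask about next is C6-C4, with the charges on C6, C4 and C8 beside it. The two members are about the same in the share of its change in bond order that C6-C4 has made, the charge on C6, the charge on C4 and the charge on C8, all at the transition state. Then the new bond at the other end of the shift: the share of its change in bond order that C6-C8 has made at the transition state of the chloro member, 47%, is smaller than that at the transition state of the ethoxy member, 53%. Within the chloro member the two bonds can be read against each other: at the transition state of the chloro member, C6-C4 and C6-C8 are about equally far along. For the place of the saddle point along the path, the transition state is central in both members.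

Where does the step end? The reaction energy in electronic energy between the reactant and the product, each at its lowest located minimum at ωB97M-V/def2-TZVP//B3LYP-D3(BJ)/def2-SVP in the gas phase for the ethoxy member, 1.0 kcal/mol, is higher than that for the chloro member, -1.6 kcal/mol. Back to the barriers, now with the geometry calculation's own energies: the barrier in electronic energy above the reactant at its lowest located minimum at B3LYP-D3(BJ)/def2-SVP in the gas phase for the chloro member, 14.0 kcal/mol, is lower than that for the ethoxy member, 15.3 kcal/mol.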